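Which bonds have to be made and which have to be broken, named by their atom labels? You can read them off the reaction as drawn: `C[S:9]c1ccc(Cl)cc1.C1CC1[C:6](=[O:1])[O:5][OH:4]>>C[S@@:9](c1ccc(Cl)cc1)=[O:4].C1CC1[C:6]([OH:1])=[O:5]`. The step drawn here, read from left to right, is an oxidation of a sulfide or thiophene at sulfur by a peracid.

Two bonds form, S9-O4 and H4-O1, and two bonds break, O4-H4 and O4-O5. Now, what are the two molecules that carry these atoms? On the left you have the sulfide `C[S:9]c1ccc(Cl)cc1`. Its sulfur, S9, bears a methyl group and a para-chlorophenyl group, and the chlorine sits on the ring opposite S9. Beside it you have the peracid `[O:1]=[C:6]([O:5][OH:4])C1CC1`. Follow its chain of atoms from the carbon end: C6 bears a cyclopropyl group, a double bond to O1 and a single bond to O5; O5 is joined to O4; and O4 carries H4.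

What does O4 do in this step? It starts with two neighbours, O5 and H4, and both of those bonds break, so O4 passes from the peracid to the sulfur. And where does H4 go? It passes to O1, on the same carbon, C6.

What is new on the right? The sulfoxide `C[S@:9](=[O:4])c1ccc(Cl)cc1` has O4 on S9, drawn as a double bond, and S9 keeps its methyl and para-chlorophenyl groups; it is drawn with one defined configuration at S9. In the carboxylic acid `[O:5]=[C:6]([OH:1])C1CC1`, C6-O1 drops to a single bond, with the former H4 now on O1, and O5-C6 rises to a double bond. C6 keeps its cyclopropyl group.

On geometries from B3LYP-D3(BJ)/def2-SVP throughout: electronic energies in the gas phase, with barriers from the separated molecules. The barrier of this step: 5.6 kcal/mol at B3LYP-D3(BJ)/def2-SVP; 6.3 kcal/mol at B3LYP-D3(BJ)/def2-TZVP; the move, +0.7 kcal/mol. Over 68 steps of the class, computed alike, that change has a median of +0.6 kcal/mol; its middle eight tenths run from -0.5 kcal/mol to +2.1 kcal/mol: this step lies inside that span. For a next step of this class computed alike: add the class's median to the barrier at B3LYP-D3(BJ)/def2-SVP and allow for 1.5 kcal/mol: in eight of ten or more of these steps the sum lay that near the barrier at B3LYP-D3(BJ)/def2-TZVP. For this step too the sum came within the allowance: 6.2 kcal/mol, 0.1 kcal/mol from its barrier at B3LYP-D3(BJ)/def2-TZVP; with nothing added the two barriers lie 0.7 kcal/mol apart; this step is one of the 68 steps counted.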